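The bonds to be made and broken are read off `C[N+:9]([B-:1](F)(F)[CH2:8][CH:5]=[CH2:3])=[CH2:4]>>C[N:9]([B:1](F)F)[CH2:4][CH2:3][CH:5]=[CH2:8]`. C3-C4 forms. C8-B1 breaks. As drawn, from left to right, this step is a transfer of the allyl group from boron to the imine carbon within the adduct of an allylborane with an imine, over a ring of six, giving an aminoborane. The reactant is neutral overall and bears two formal charges. B1 is negative and carries two fluorines, N9 and the allyl chain through C8. N9 is positive and carries a methyl group and a double bond to the methylene carbon C4. In the allyl chain, the methylene carbon C8 is joined to the methine carbon C5, which is double-bonded to the terminal methylene carbon C3. On the way to the product, N9-C4 drops to a single bond, C3-C5 drops to a single bond and C5-C8 rises to a double bond. The product bears no formal charge: N9 carries the methyl group, B1 and C4, and B1 is three-coordinate. The chain runs from C4 through C3 and C5 to C8, its methylene end.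

The level is B3LYP-D3(BJ)/def2-SVP throughout, and the kind of energy is electronic; a solvent model enters by single points alone, on the geometries optimised in the gas phase; the zero of every barrier is the reactant at its lowest located minimum. This step has a barrier of 5.5 kcal/mol in the gas phase and one of 6.7 kcal/mol in a conductor-like polarizable continuum model of toluene: the change of medium shifts the barrier by +1.2 kcal/mol. Looking at all 81 counted steps of this class, this change of medium moves the barrier by +1.2 kcal/mol in the median; +0.5 kcal/mol to +1.8 kcal/mol covers eight of ten steps; this step belongs to those counted and lies within that span. When a further step of the class is taken up, the barrier in the conductor-like model of toluene is estimated as the one in the gas phase plus 1.2 kcal/mol; the margin that goes with the estimate is 0.7 kcal/mol, the span's greatest distance from the median; no error of a continuum model is in that margin, only the spread of the shift; with 0.7 kcal/mol of margin on 1.2 kcal/mol, eight cases of ten share the sign of the shift, while its size runs from +0.5 kcal/mol to +1.8 kcal/mol. Put to this step, the rule gives 5.5 kcal/mol plus 1.2 kcal/mol, or 6.7 kcal/mol: to the tenth the barrier computed in the conductor-like model of toluene; with nothing added the gap would be 1.2 kcal/mol.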